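How high is the barrier for this step? That is the whole of your question, and the answer begins with the drawing. Here is the step, start on the left and end on the right: `[Au+:2]<-1(<-[P:3](C(C)(C)C)(C(C)(C)C)C)<-[C:5](#[C:4]1C)c1c2c3c(-c4c(S(=O)(C3)=O)cccc4)n(c2ccc1[OH:1])C>>[Au:2]([c:5]1c2c3c4CS(c5ccccc5-c4n(C)c3ccc2[oH+:1][c:4]1C)(=O)=O)<-[P:3](C(C)(C)C)(C)C(C)(C)C`. The origin of both energies and geometries is a neural network potential named OrbMol v2. At the start Au2 bears di-tert-butylmethylphosphine, and the same gold atom holds the alkyne C4-C5 side-on. C4 carries a methyl group. C5 sits on the benzene ring of an indole whose nitrogen bears a methyl group, and the ring carbon next to that position carries the hydroxyl group of O1. A cyclic sulfone with its own benzene ring is fused to the indole, at some distance from the moving atoms. As the drawing has it, C4-O1 forms, and Au2-C4 breaks. What happens here is the closure of a five-membered ring by a neighbouring heteroatom on a gold-bound alkyne. In the end form, Au2 sits on C5 alone, and O1 keeps its hydrogen inside the new furan ring. The complex is a cation with one charge, treated without a counterion.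

The drawing gives only the two ends, and it leaves several questions open. How far has O1 travelled by the saddle point? C4-O1 is 1.85 Å in the transition state and 1.55 Å after the step. Has the gold let go of C4 by then? Au2-C4 is 2.29 Å before the step, 2.85 Å in the transition structure and 2.97 Å after the step. Does its hold on C5 tighten? Au2-C5 moves from 2.30 Å before the step to 2.10 Å at the saddle and to 2.08 Å after the step. What happens to the alkyne? Before the step C5-C4 is 1.22 Å, at the transition state 1.29 Å, after the step 1.32 Å. Does the gold swing away from the side-on position? The angle Au2-C5-C4 reads 112° in the transition structure, against 74° before the step and 120° after the step. And the phosphine, does it feel the change? Before the step Au2-P3 is 2.30 Å, at the saddle point 2.32 Å, after the step 2.32 Å. Does it stay in line with C5? The angle P3-Au2-C5 moves from 174° at the saddle point to 177° after the step.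

Now the energies. OrbMol v2 approximates ωB97M-V/def2-TZVPD; a small network trained at that level on like steps corrected the electronic energies. The electronic energies hold no zero-point energy. Gas-phase electronic energy is meant, counted from the starting form. The step has to cross a 25.3 kcal/mol barrier. A single starting conformer stands behind the barrier. The end lies 22.5 kcal/mol above the start. The end form faces a return barrier of 2.8 kcal/mol. One barrier of the step, forward or back, lies near the error of the method.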